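Bonds to make and bonds to lose, all in one drawing: `CC[C:5](C)=[C:9]=O.CC(C)[CH:2]=[O:4]>>CC[C@:5]1(C)[C:9](=O)[O:4][C@H:2]1C(C)C`. As drawn, from left to right, this step is a [2+2] cycloaddition of a ketene with a carbonyl compound to a beta-lactone.

Two bonds form: C5-C2 joins the substituted ketene carbon to the aldehyde carbon, and C9-O4 joins the ketene's carbonyl carbon to the aldehyde oxygen. C5-C9 drops to a single bond, and C2-O4 drops to a single bond.

The left side has two separate molecules. The ketene is `CC[C:5](C)=[C:9]=O`: C5 is its substituted end and bears an ethyl group and a methyl group, and C9 is the carbon with two double bonds, one of them to C5. The aldehyde is `CC(C)[CH:2]=[O:4]`: C2 is its carbonyl carbon, and it bears an isopropyl group and one hydrogen.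

The right side has one molecule, `CC[C@:5]1(C)[C:9](=O)[O:4][C@H:2]1C(C)C`, built around a four-membered ring. O4 is the ring oxygen of this lactone, and C9 is its carbonyl carbon. C5 and C2 are the product's two stereocentres, each drawn with a defined configuration; on the left side neither atom is a stereocentre.

The two reaction energies told here are taken between the separate, relaxed molecules of the two sides, as the product side's energy less the reactant side's; the class is one in which two molecules become one; the geometries, the harmonic frequencies and the energies all come from one level, B3LYP-D3(BJ)/def2-SVP in the gas phase; each species counts as an ideal gas at 1 atm, 298.15 K. For this step the calculation gives a reaction energy of -34.7 kcal/mol in electronic energy and of -15.7 kcal/mol in free energy: its correction is +19.0 kcal/mol. The entropy term alone comes to +15.5 kcal/mol: the product is one molecule where two moved and turned freely, and that motion is now vibration; beside the entropy term stands +3.5 kcal/mol of zero-point energy and thermal enthalpy. Over 22,021 computed steps of every class in which two molecules become one (up to 28 non-hydrogen atoms), around a median of +18.1 kcal/mol, four in five of the corrections lie from +16.1 kcal/mol to +19.7 kcal/mol; for a similar step of a class not counted here: add 18.1 kcal/mol to its electronic reaction energy; margin 2.0 kcal/mol. That count is mostly of cycloadditions, though, and a whole class of any kind can lie outside its margin, often at about 15 kcal/mol. The 383 steps counted for this class have their median correction at +18.2 kcal/mol, and four in five of the corrections lie between +17.1 kcal/mol and +19.0 kcal/mol; this step's own correction lies at the upper end of that range. To estimate the reaction energy in free energy of a further step of this class, add 18.2 kcal/mol to its electronic reaction energy and allow 1.1 kcal/mol, that range's farthest reach from its median; such a margin covers the correction alone and says nothing of how accurate either reaction energy is. The coarser rule, worked on this step, gives -16.6 kcal/mol where the calculation has -15.7 kcal/mol: 0.9 kcal/mol apart, inside the coarser rule's margin of 2.0 kcal/mol. By the class's median, -34.7 kcal/mol plus 18.2 kcal/mol, the estimate for this step is -16.5 kcal/mol: a gap of 0.8 kcal/mol to the computed -15.7 kcal/mol, inside the class's margin of 1.1 kcal/mol; on this step the class's rule is the closer of the two.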